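`FC(F)(F)c1cccc(/[N:9]=[CH:8]/[CH:7]=[CH:6]\[CH3:1])c1`

A: Start with the drawing. N9 carries an aryl ring with a trifluoromethyl group on it, and it is joined to C8 by a double bond. C1 is a methyl carbon on C6, and H1 is one of its hydrogens. C6 is double bonded to C7, and C7 links C6 to the imine carbon C8. The reaction as drawn: `FC(F)(F)c1cccc(/[N:9]=[CH:8]/[CH:7]=[CH:6]\[CH3:1])c1>>FC(F)(F)c1cccc([NH:9]/[CH:8]=[CH:7]\[CH:6]=[CH2:1])c1`.

B: What changes between the two sides?

A: H1-N9 forms and H1-C1 breaks. In the drawing, C1-C6 rises to a double bond and C7-C8 rises to a double bond, while C6-C7 drops to a single bond and C8-N9 drops to a single bond. As drawn, from left to right, this step is a [1,5] sigmatropic shift of hydrogen from a methyl group, cis to the imine carbon and facing the lone pair of nitrogen, to the nitrogen of a 1-azadiene, giving a dienamine.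

B: What would one expect from these structures alone?

A: The forecaster reasoned that the carbon-hydrogen bond would have to stretch while H1 reaches across to the lone pair of N9. It thought that the trifluoromethyl group on the aryl ring would lower the basicity of N9. The forecaster argued that these two features would fix the height of the barrier. It reasoned that in a cyclic transfer the old bond and the new bond should change together. The forecaster judged that imine and dienamine would be of similar stability, so the transition state should be central. It expected a single saddle and one continuous stage.

B: Then let us follow H1 along the path.

A: Here the level is B3LYP-D3(BJ)/def2-SVP in the gas phase, energies are told in electronic energy and a barrier is measured from the minimum at the reactant end of the path, save where something else is named. Bond orders are Wiberg bond orders in the IAO basis.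

B: Take H1-C1 and H1-N9: where do they stand on the climb?

A: At 5% of the stretch of the path in which the bonds change, the electronic energy at B3LYP-D3(BJ)/def2-SVP in the gas phase is 9.4 kcal/mol above the minimum at the reactant end of the path, with H1-N9 at 1.89 Å (bond order 0.06), H1-C1 at 1.10 Å (0.88).

B: Where does the transition state lie?

A: The blind forecast that the transition state would be central holds: the two forming and breaking bonds have made 50% of their change in bond order at the transition state, on average: by that measure (under 40% early, over 60% late) it is central; where it lies on the way, in per cent of the stretch, is another measure.

B: And the sequence of the two bonds?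

A: The blind forecast that the two bonds would change together along the path is left without a verdict here.

B: How high is the saddle point?

A: The calculation gives a 29.0 kcal/mol barrier at ωB97M-V/def2-TZVP//B3LYP-D3(BJ)/def2-SVP in the gas phase, in electronic energy, above the minimum at the reactant end of the path. Beside it stands a 25.0 kcal/mol barrier at B3LYP-D3(BJ)/def2-SVP in the gas phase, in electronic energy, above the minimum at the reactant end of the path. The blind forecast of 35.0 kcal/mol for the barrier in electronic energy above the minimum at the reactant end of the path at B3LYP-D3(BJ)/def2-SVP in the gas phase lies 10.0 kcal/mol over the calculated value.

B: What about the shape of the path?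

A: The blind forecast that the path would run in one stage holds: along the path the bonds change in one stage.

B: And H1-N9 and H1-C1 past the saddle point?

A: At 52% of the stretch of the path in which the bonds change, the electronic energy at B3LYP-D3(BJ)/def2-SVP in the gas phase is 22.0 kcal/mol above the minimum at the reactant end of the path, with H1-N9 at 1.20 Å (bond order 0.60), H1-C1 at 1.53 Å (0.27). The point at 52% of that stretch is not the path's end: its energy stands 21.9 kcal/mol above the minimum at the product end of the path. The step as a whole comes with a 0.1 kcal/mol reaction energy at B3LYP-D3(BJ)/def2-SVP in the gas phase, in electronic energy, between the minima at the two ends of the path.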